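Here is the step as drawn: `C=C(C(=O)O)[C@@H](CO)[OH:3].CN(C)c1cc[n+:8]([C:9](C)=O)cc1.CC(=O)[O-:7]>>C=C(C(=O)O)[C@@H](CO)[O:3][C:9](C)=O.CC(=O)[OH:7].CN(C)c1cc[n:8]cc1`. Read the left side with me. The substrate carries a secondary hydroxyl group, with O3 as its oxygen and H3 as its hydrogen. Beside that hydroxyl group it has a primary hydroxyl group and a carboxylic acid on a carbon with a methylene end. In the acetyl dimethylaminopyridinium, the acetyl carbon C9 is bonded to the ring nitrogen N8, which bears a formal positive charge. The dimethylamino group stands opposite N8 on the ring. The acetate carries the formal negative charge on O7. Now the right side: O3 is bonded to C9 in an ester, the former H3 sits on O7 in acetic acid, and the ring is neutral with N8 bare.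

The step is an acyl transfer from an acyl pyridinium ion to an alcohol, with a carboxylate taking the proton.

Which bonds must change? O3-C9 and H3-O7 form, while C9-N8 and O3-H3 break.

What would you forecast from the drawing alone? The forecaster was given the drawings, the changing bonds, the method and what was asked, but no number. The forecaster reasoned that the ion pair would be tightly bound in the gas phase. It argued that this binding should deepen the energy of the reactants, so that the barrier should not vanish. The forecaster expected one transition state and no stable tetrahedral intermediate because the neutral ring should be a good leaving group. It expected proton transfer to acetate to be far along, and it reasoned that O3 would then be a strong nucleophile. The forecaster thought the dimethylamino group would strengthen the ring's bond to C9 and raise the barrier slightly. It judged that the acrylic acid unit and the substituted carbinol carbon would roughly offset each other. It guessed a barrier from these arguments. It expected C9-N8 to be stretched at the saddle point, and it expected O3-C9 to be longer than a normal single bond but within bonding range.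

Now turn to the calculation. The energies and structures were computed with a neural network potential, OrbMol v2. The potential was fitted to ωB97M-V with def2-TZVPD. A small network trained on similar steps at the potential's target DFT level corrected the electronic energies. Counting starts at the minimum at the start of the path, with gas-phase electronic energy; in that minimum the molecules lie together as a single complex.

How high is the step? The climb comes out as a barrier of 11.4 kcal/mol. The blind forecast of 12.0 kcal/mol for the barrier turned out 0.6 kcal/mol too high. The start is one located arrangement of the partners, in one conformer, which need not be the lowest.

And the overall energy change? The step comes with a reaction energy of -11.7 kcal/mol between the two end minima, the products staying together as one complex.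

Where does H3 sit? The optimised structures have an O3-H3 length of 1.00 Å in the path's first minimum and O3-H3 measuring 1.30 Å at the transition state. Next to those stand H3-O7 measuring 1.13 Å at the saddle and H3-O7 measuring 0.98 Å in the path's last minimum.

Wiberg bond orders were computed with GFN2-xTB. Around H3 you get O3-H3 with a bond order of 0.31 at the transition state and H3-O7 with a bond order of 0.53. Around C9 you get O3-C9 with a bond order of 0.28 and C9-N8 with a bond order of 0.83.

How close do O3 and C9 come? You read O3-C9 measuring 1.37 Å at the path's end and O3-C9 measuring 2.06 Å at the saddle. The guess of 1.75 Å for O3-C9 came out 0.31 Å too short.

And the bond to the ring? Here you find a C9-N8 distance of 1.46 Å at the start of the path and C9-N8 measuring 1.52 Å at the saddle point. The guess of 1.72 Å for C9-N8 proved 0.20 Å too long. The electronic energies contain no zero-point energy, and a hydrogen moves in this step. A hydrogen bond that is not drawn joins a hydroxyl hydrogen that stays on its atom to an oxygen (two bonds from O7) at all three points. The path ends with the pyridine off the carbon, and a shallow adduct in between cannot be ruled out at the reference level.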